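`C[C@@H:3]1[CH:7]=[C:2](CC#N)[CH2:1][C:6]1=[O:5]`

A methyl group sits on C3 and a cyanomethyl group on C2, and the carbonyl carbon C6 lies between C3 and the methylene carbon C1, in the reaction as drawn: `C[C@@H:3]1[CH:7]=[C:2](CC#N)[CH2:1][C:6]1=[O:5]>>C/[CH:3]=[CH:7]\[C:2](CC#N)=[CH2:1].[C-:6]#[O+:5]`.

As drawn, from left to right, this step is a cheletropic loss of carbon monoxide from a cyclic ketone to a diene.

The reactant `C[C@@H:3]1[CH:7]=[C:2](CC#N)[CH2:1][C:6]1=[O:5]` is a ketone built on a five-membered ring, and that ring also holds one carbon-carbon double bond. This double bond joins C2 to C7, which carries one hydrogen. C3 carries one hydrogen beside its methyl group and is a stereocentre.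

The product side has two molecules: the open-chain diene `[CH2:1]=[C:2](/[CH:7]=[CH:3]\C)CC#N` and carbon monoxide, `[C-:6]#[O+:5]`. C3-C6 breaks and C1-C6 breaks, and C6 leaves the ring with O5 still attached. C3-C7 rises to a double bond, C2-C1 rises to a double bond, and C7-C2 drops to a single bond. The carbon-oxygen bond, double in the ketone, is drawn triple in carbon monoxide, with a formal negative charge on C6 and a formal positive charge on O5. In the diene, C1 is a methylene end, and C2 bears the cyanomethyl group. On the C3-C7 double bond, the methyl group and C2 are drawn cis.

All energies are electronic energies in the gas phase; reaction energies are differences between the separate, relaxed molecules of the two sides; both levels are run on one set of geometries, from B3LYP-D3(BJ)/def2-SVP. This step's reaction energy reads 31.4 kcal/mol at B3LYP-D3(BJ)/def2-SVP and 26.4 kcal/mol at ωB97M-V/def2-TZVP: a shift of -5.0 kcal/mol. In this class, with 454 steps counted, shifts run from -6.5 kcal/mol to -3.4 kcal/mol in eight cases of ten, with a median of -4.6 kcal/mol; this step, one of those counted, lies inside that span. For a further step in this class, take 4.6 kcal/mol off its reaction energy at B3LYP-D3(BJ)/def2-SVP to estimate the one at ωB97M-V/def2-TZVP, allowing 1.9 kcal/mol (how far the span above reaches from its median); such a margin covers the move from one level to the other and says nothing of the error left at the second. Worked on this step, 31.4 kcal/mol less 4.6 kcal/mol makes 26.8 kcal/mol; the calculation at ωB97M-V/def2-TZVP has 26.4 kcal/mol, a gap of 0.4 kcal/mol, inside the margin.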